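Notes to self on what "the barrier" means for one rearrangement. The reactant `[CH2:4]=[CH:2][CH2:7][O:9][C:5](=[CH2:8])c1ncco1` is an ether: O9 joins the allyl carbon C7 to the vinyl carbon C5. C5 also carries the methylene end C8 and an oxazolyl ring. The allyl part runs C7, C2, C4 and bears only hydrogens. The product is `[CH2:7]=[CH:2][CH2:4][CH2:8][C:5](=[O:9])c1ncco1`. Reading the two drawings against each other: C8-C4 forms and O9-C7 breaks. C5-O9 rises to a double bond, and so does C7-C2. C8-C5 drops to a single bond, and so does C2-C4. The six reacting atoms make a ring at the transition state, in a chair shape.

The forecaster reasoned that the oxazolyl ring on C5 would steady the negative charge gathering on the oxygen-bearing fragment as O9-C7 loosens. It also thought that the ring would help the developing carbonyl. The forecaster expected the barrier to lie somewhat below that of the unsubstituted parent ether. For the reaction energy, the forecaster argued that swapping a carbon-carbon double bond for a carbon-oxygen double bond should pay off strongly. It expected the ketone to gain from conjugation with the ring, while it thought that the reactant would give up a comparable conjugation.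

Convention before any number: what follows is electronic energy at ωB97M-V/def2-TZVP on geometries from B3LYP-D3(BJ)/def2-SVP in the gas phase wherever nothing else is named, with each barrier counted from the reactant at its lowest located minimum. In that setting the saddle point stands at a barrier of 28.6 kcal/mol in electronic energy above the reactant at its lowest located minimum at ωB97M-V/def2-TZVP//B3LYP-D3(BJ)/def2-SVP in the gas phase. On the height of the climb, the blind forecast of 25.0 kcal/mol for the barrier in electronic energy above the reactant at its lowest located minimum at ωB97M-V/def2-TZVP//B3LYP-D3(BJ)/def2-SVP in the gas phase came out 3.6 kcal/mol too low. The blind forecast of -20.0 kcal/mol for the reaction energy in electronic energy between the separate, relaxed molecules of the two sides at ωB97M-V/def2-TZVP//B3LYP-D3(BJ)/def2-SVP in the gas phase came out 0.6 kcal/mol too low, which counts as a hit.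

Now the kinds of energy. With vibrations in their ground state included, I get a barrier of 27.7 kcal/mol in electronic energy with zero-point energy above the reactant at its lowest located minimum at ωB97M-V/def2-TZVP//B3LYP-D3(BJ)/def2-SVP in the gas phase. The thermal step is next: going from electronic energy to enthalpy at B3LYP-D3(BJ)/def2-SVP in the gas phase lowers the barrier, counted from the reactant at its lowest located minimum, by 1.4 kcal/mol. After that comes a barrier of 28.7 kcal/mol in free energy (harmonic, 1 atm) above the reactant at its lowest located minimum at ωB97M-V/def2-TZVP//B3LYP-D3(BJ)/def2-SVP in the gas phase. Reminder on the low-mode treatment after Grimme: the entropy of each vibration is blended between a harmonic oscillator and a free rotor, leaning toward the rotor the softer the mode, while zero-point energy and enthalpy stay harmonic. With that treatment and the other standard state, the calculation has a barrier of 28.5 kcal/mol in free energy (low modes after Grimme, 1 M) above the reactant at its lowest located minimum at ωB97M-V/def2-TZVP//B3LYP-D3(BJ)/def2-SVP in the gas phase.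

Then the level of theory, geometries untouched: on the geometries optimised at B3LYP-D3(BJ)/def2-SVP, the saddle point's and those of the minima on both sides, the barrier in electronic energy above the reactant at its lowest located minimum in the gas phase comes to 24.4 kcal/mol at B3LYP-D3(BJ)/def2-SVP, 28.3 kcal/mol at M06-2X/6-311+G(d,p), 29.0 kcal/mol at ωB97X-D/def2-TZVP and 28.6 kcal/mol at ωB97M-V/def2-TZVP. Against the geometry's own level, in electronic energy in the gas phase, the change from B3LYP-D3(BJ)/def2-SVP to M06-2X/6-311+G(d,p)//B3LYP-D3(BJ)/def2-SVP raises the barrier, counted from the reactant at its lowest located minimum, by 3.9 kcal/mol. Likewise, in electronic energy in the gas phase, the change from B3LYP-D3(BJ)/def2-SVP to ωB97X-D/def2-TZVP//B3LYP-D3(BJ)/def2-SVP raises the barrier, counted from the reactant at its lowest located minimum, by 4.6 kcal/mol.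

Solvent models close the list. For toluene, going from the gas phase to the SMD (solvation model based on density) continuum model of toluene at B3LYP-D3(BJ)/def2-SVP, in electronic energy, moves the barrier, counted from the reactant at its lowest located minimum, by 0.8 kcal/mol, which counts as about the same. For acetonitrile, going from the gas phase to the SMD (solvation model based on density) continuum model of acetonitrile at B3LYP-D3(BJ)/def2-SVP, in electronic energy, lowers the barrier, counted from the reactant at its lowest located minimum, by 1.1 kcal/mol.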